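A: Take `C/[N:3]=[C:5](C(F)F)/[CH:7]=[CH:2]\[O:1][Si:9](C)(C)C>>C[N:3](/[C:5](C(F)F)=[CH:7]\[CH:2]=[O:1])[Si:9](C)(C)C`: N3-Si9 is the bond to make and O1-Si9 is the bond to break.

B: So the trimethylsilyl group leaves oxygen for nitrogen. What has to happen in the chain between those two atoms?

A: The chain runs O1, C2, C7, C5, N3, five atoms in a row. C2-O1 rises to a double bond and C7-C2 drops to a single bond. C5-C7 rises to a double bond and N3-C5 drops to a single bond.

B: Do the drawn structures show all four of those changes?

A: Yes. The reactant is drawn with double bonds at N3-C5 and C7-C2 and with single bonds at C5-C7 and C2-O1. The product is drawn the other way round.

B: Where does the reactant as drawn place the two ends of the chain?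

A: O1 and C5 stand cis across the C7-C2 double bond. Across the N3-C5 double bond, the methyl group on N3 stands trans to C7.

B: Which groups stay where they are?

A: The methyl group stays on N3, the difluoromethyl group stays on C5, and the three methyl groups stay on Si9. C7 and C2 each keep their hydrogen.

B: And what does the product look like?

A: C2 is now an aldehyde carbon. N3 carries the methyl group and the trimethylsilyl group. The new C5-C7 double bond has N3 and C2 cis across it.

B: How high is the path between these two structures?

A: Energies are electronic, at B3LYP-D3(BJ)/def2-SVP; the barrier is counted from the minimum at the reactant end of the path; each number in a solvent rests on single points at the gas-phase geometries and is set against the gas phase; 0.5 kcal/mol or less counts as about the same. The transfer of the trimethylsilyl group from O1 to N3 comes with a barrier of 9.0 kcal/mol in the gas phase.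

B: Acetonitrile lowers the barrier by 0.8 kcal/mol in the conductor-like model and lowers it by 0.9 kcal/mol in SMD.

A: Toluene lowers the barrier by 0.4 kcal/mol in the conductor-like model and lowers it by 0.4 kcal/mol in SMD: both count as about the same as in the gas phase.

B: Between the two solvents in the conductor-like model the barrier differs by 0.4 kcal/mol, which counts as about the same.

A: The charges are IAO charges.

B: The labelled atoms as drawn are O1, C2, C7, C5, N3 and Si9: N3-Si9 forms, O1-Si9 breaks, C5-C7 and C2-O1 rise to double bonds, and N3-C5 and C7-C2 drop to single bonds.

A: At the transition state the labelled atoms bear about as much charge, signs aside, as at the reactant end of the path. Take 100 steps computed alike whose labelled atoms bear about as much charge, signs aside, at the transition state: acetonitrile in the conductor-like model lowers the barrier in 46 of them, leaves it about the same in 36 and raises it in 18; this step is among the 46 with the lower barrier; in SMD acetonitrile lowers this step's barrier.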